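Question: which bonds must be made and broken to carry the left side of `C1COC(C[CH2:1][N+:5]#[C-:3])O1>>C1COC(C[CH2:1][C:3]#[N:5])O1` to its right side, and what stands at the reacting atoms? The step drawn here, read from left to right, is a rearrangement of an isocyanide to a nitrile. C1-C3 forms and C1-N5 breaks. The molecule on the left is a five-membered ring of three carbons and two oxygens, and the ring carbon between the two oxygens carries a two-carbon chain. That chain ends in C1, a methylene carbon, and C1 is bonded to N5. N5 bears a formal positive charge and has a triple bond to C3, a terminal carbon with a formal negative charge. In the molecule on the right, C3 and N5 bear formal charges of zero. The chain there ends in a cyano group: C1 is bonded to C3, C3 has a triple bond to N5, and N5 is the terminal atom. The geometries come from B3LYP-D3(BJ)/def2-SVP and stay the same at both levels; the comparison is of electronic energies in the gas phase; a reaction energy is the difference between the reactant and the product, each at its lowest located minimum. The reaction energy of this step is -20.5 kcal/mol at B3LYP-D3(BJ)/def2-SVP, -21.0 kcal/mol at ωB97M-V/def2-TZVP; the shift is -0.5 kcal/mol. In this class, with 192 steps counted, shifts run from -0.6 kcal/mol to -0.3 kcal/mol in eight cases of ten, with a median of -0.5 kcal/mol; this step, one of those counted, lies inside that span. Given a further step of the class, the class's rule gives that step's reaction energy at ωB97M-V/def2-TZVP as the one at B3LYP-D3(BJ)/def2-SVP less 0.5 kcal/mol, allowing 0.2 kcal/mol, that span's farthest reach from its median; the margin is on the shift between the two levels alone, not on how accurate either level is. On this step -20.5 kcal/mol less 0.5 kcal/mol gives -21.0 kcal/mol, which is the value computed at ωB97M-V/def2-TZVP to the tenth.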